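Looking at `O=[C:11]1[O:4][C@H:9]2[CH:7]=[CH:5][C@:1]1(C(F)(F)F)[CH:2]=[C:3]2C1CC1>>O=[C:11]=[O:4].FC(F)(F)[c:1]1[cH:5][cH:7][cH:9][c:3](C2CC2)[cH:2]1`, which bonds change on the way to the products, how high is the barrier, and what does the transition state look like?

On seeing these structures, the forecaster thought that the bridge of C11 and O4 would leave as carbon dioxide and that the remaining carbocycle would become a benzene ring. As drawn, from left to right, this step is a retro-Diels-Alder loss of carbon dioxide from the bicyclic adduct of a 2-pyrone and an alkyne.

Let us read the drawing slowly before any number comes in. The reactant holds a six-membered carbon ring spanned by a two-atom lactone bridge. C11 is the carbonyl carbon of that bridge, and it is joined to C1 and to O4. O4 in turn is joined to C9, so the bridge links C1 with C9 across the ring. C1 carries the trifluoromethyl group, C3 carries the cyclopropyl group, and C9 carries a hydrogen. Two bonds break, C1-C11 and C9-O4, and none forms. C5-C7 and C2-C3 are drawn double in the reactant, and the ring bonds drawn single there are C1-C5, C1-C2, C7-C9 and C9-C3. In the product all six belong to one benzene ring. Within the bridge, O4-C11 rises to a double bond.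

Now to what the forecaster made of this. The forecaster reasoned that the new benzene ring and the very stable small molecule would both pull the step toward the products. It expected that pull to lower the barrier. The forecaster judged the carbon-oxygen bond at C9 to be weaker and more polarizable than the carbon-carbon bond at C1. It reasoned that stretching this bond would place negative charge on O4 and that C9 would take on allylic character. It thought that the trifluoromethyl group on C1 would hold the C1-C11 bond back. The forecaster concluded that C9-O4 would be stretched further than C1-C11 at the transition state. It expected both bonds to be well beyond their normal lengths. The forecaster concluded that the transition state would be central.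

For the energies, barriers are counted from the reactant at its lowest located minimum; unless something else is named they are given in electronic energy, in the gas phase, at ωB97M-V/def2-TZVP//B3LYP-D3(BJ)/def2-SVP. Across the whole step the calculation finds a -45.1 kcal/mol reaction energy in electronic energy between the separate, relaxed molecules of the two sides at ωB97M-V/def2-TZVP//B3LYP-D3(BJ)/def2-SVP in the gas phase. The climb to the transition state comes out as a barrier of 20.0 kcal/mol in electronic energy above the reactant at its lowest located minimum at ωB97M-V/def2-TZVP//B3LYP-D3(BJ)/def2-SVP in the gas phase. The blind forecast of 28.0 kcal/mol for the barrier in electronic energy above the reactant at its lowest located minimum at ωB97M-V/def2-TZVP//B3LYP-D3(BJ)/def2-SVP in the gas phase lies 8.0 kcal/mol over the calculated value.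

On the geometry, the optimised reactant has C1-C11 at 1.56 Å at the reactant end of the path, and the saddle point has C1-C11 at 1.79 Å at the transition state. The forecast of 2.05 Å for C1-C11 is 0.26 Å longer than the calculated value. For the carbon-oxygen bond, the same two points give C9-O4 at 1.47 Å at the reactant end of the path and C9-O4 at 1.91 Å at the transition state. The forecast of 2.25 Å for C9-O4 is 0.34 Å longer than the calculated value.

Bond orders come next, and the charges are IAO charges and the bond orders are of Wiberg's kind, in the IAO basis, at B3LYP-D3(BJ)/def2-SVP. The bond order of C9-O4 at the transition state, 0.45, is smaller than that of C1-C11, 0.61. In the bridge, the saddle point has O4-C11 with a bond order of 1.41 at the transition state. The ring bonds drawn double stand as C5-C7 with a bond order of 1.71 and C2-C3 with a bond order of 1.68. Around C1 the ring has C1-C5 with a bond order of 1.09 and C1-C2 with a bond order of 1.08. Around C9 it has C7-C9 with a bond order of 1.17 and C9-C3 with a bond order of 1.13.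

How far have the two breaking bonds come? C1-C11 has covered 30% of the way to its product bond order, and C9-O4 has covered 49% of the way to its product bond order. At the transition state, C9-O4 is further along than C1-C11. On average the two breaking bonds stand at 40% of their change in bond order at the transition state, with a synchronicity of 0.76 at the transition state. Along the path the bonds change in one stage. The blind forecast that the transition state would be central does not hold: this is an early transition state.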